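The case begins with two neutral molecules, one of which carries two formal charges. In `Fc1ccc([NH2+:6][BH3-:5])cc1` the nitrogen N6 bears a benzene ring with fluorine on the ring carbon opposite, and it is bonded to the boron B5. N6 carries a formal positive charge and B5 a formal negative one. H6 is one of the two hydrogens on N6, and H5 is one of the three hydrogens on B5. In `C[C:9](CF)=[O:7]` the carbonyl carbon C9 bears a methyl group and a fluoromethyl group and is doubly bonded to the oxygen O7. The step as drawn is `Fc1ccc([NH2+:6][BH3-:5])cc1.C[C:9](CF)=[O:7]>>Fc1ccc([NH:6][BH2:5])cc1.C[C@H:9](CF)[OH:7]`.

The step drawn here, read from left to right, is a transfer of two hydrogens from an amine borane to a carbonyl group.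

Two bonds form, H6-O7 and H5-C9, and two break, H6-N6 and B5-H5. C9-O7 drops to a single bond. N6 and B5 stay joined in the product, each with one hydrogen gone.

How high is the saddle point between these two ends? And when that height is quoted, which number is meant, and how far apart do the different kinds of energy place it?

For the starting figure, unless something else is named, an energy here is an electronic energy at ωB97M-V/def2-TZVP on geometries from B3LYP-D3(BJ)/def2-SVP in the gas phase and a barrier is counted from the separated molecules. The calculation gives this step a 4.8 kcal/mol barrier in electronic energy above the separated molecules at ωB97M-V/def2-TZVP//B3LYP-D3(BJ)/def2-SVP in the gas phase.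

Zero-point energy is the vibrational energy that a molecule retains in its lowest vibrational state. With this term included, the saddle point has a 4.5 kcal/mol barrier in electronic energy with zero-point energy above the separated molecules at ωB97M-V/def2-TZVP//B3LYP-D3(BJ)/def2-SVP in the gas phase. For the same saddle point, going from electronic energy to electronic energy with zero-point energy at B3LYP-D3(BJ)/def2-SVP in the gas phase moves the barrier, counted from the separated molecules, by 0.3 kcal/mol: the two values count as about the same.

The next kind of energy is enthalpy, which gives the step a 3.6 kcal/mol barrier in enthalpy above the separated molecules at ωB97M-V/def2-TZVP//B3LYP-D3(BJ)/def2-SVP in the gas phase. For this step, going from electronic energy to enthalpy at B3LYP-D3(BJ)/def2-SVP in the gas phase lowers the barrier, counted from the separated molecules, by 1.2 kcal/mol.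

The harmonic treatment of free energy assigns the step an 18.0 kcal/mol barrier in free energy (harmonic, 1 atm) above the separated molecules at ωB97M-V/def2-TZVP//B3LYP-D3(BJ)/def2-SVP in the gas phase. On the same saddle point, going from electronic energy to free energy (harmonic, 1 atm) at B3LYP-D3(BJ)/def2-SVP in the gas phase raises the barrier, counted from the separated molecules, by 13.2 kcal/mol.

The treatment of the low modes is the next choice, and it gives the step an 18.5 kcal/mol barrier in free energy (low modes after Grimme, 1 atm) above the separated molecules at ωB97M-V/def2-TZVP//B3LYP-D3(BJ)/def2-SVP in the gas phase. Here too, going from electronic energy to free energy (low modes after Grimme, 1 atm) at B3LYP-D3(BJ)/def2-SVP in the gas phase raises the barrier, counted from the separated molecules, by 13.7 kcal/mol.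

The standard state remains. Under the second standard state, the harmonic treatment assigns the step a 16.1 kcal/mol barrier in free energy (harmonic, 1 M) above the separated molecules at ωB97M-V/def2-TZVP//B3LYP-D3(BJ)/def2-SVP in the gas phase. The low-mode treatment assigns it a 16.6 kcal/mol barrier in free energy (low modes after Grimme, 1 M) above the separated molecules at ωB97M-V/def2-TZVP//B3LYP-D3(BJ)/def2-SVP in the gas phase.

The step closes with a reaction energy of -17.0 kcal/mol in electronic energy between the minima at the two ends of the path at B3LYP-D3(BJ)/def2-SVP in the gas phase. It also has a reaction energy of -17.9 kcal/mol in electronic energy between the minima at the two ends of the path at ωB97M-V/def2-TZVP//B3LYP-D3(BJ)/def2-SVP in the gas phase.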